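Which bonds have to change in `CO[C@H:5]1[CH:6]=[C:2](F)[C:8]1=O>>CO/[CH:5]=[CH:6]/[C:2](F)=[C:8]=O`, and how high is the barrier for that change?

Start with the bonds, taking them by their labels. One bond breaks, C8-C5, and no new bond forms between atoms that were apart. The other three changes are changes of order: C8-C2 rises to a double bond, C6-C5 rises to a double bond, and C2-C6 drops to a single bond.

Now read the left-hand structure atom by atom. It is a four-membered ring of the carbons C5, C6, C2 and C8, and the ring holds one carbon-carbon double bond, the one between C2 and C6. C8 is the carbonyl carbon. C2 carries the fluorine. C6 carries one hydrogen. C5 carries one hydrogen and the methoxy group, and it is the one stereocentre of the molecule. Walk round the ring and you find that C8-C5 stands opposite C2-C6.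

The right-hand structure is an open chain of the same four carbons, in the order C5, C6, C2, C8. The methoxy group stays on C5, the fluorine stays on C2, and the oxygen stays on C8. C8 has two neighbours here, C2 and its oxygen, each joined by a double bond, and that makes the end of the chain a ketene. C5 has three neighbours, so the stereocentre is gone. The chain is drawn with the methoxy group and C2 on opposite sides of the C6-C5 double bond. No atom enters or leaves: the two structures are isomers, and the ring's one carbon-carbon double bond has become two in the chain.

That leaves the height of the pass between these two minima.

No structure was relaxed in a solvent: each number there rests on single points at the gas-phase geometries and is set against the gas phase; energies are electronic, at B3LYP-D3(BJ)/def2-SVP, the barrier counted from the minimum at the reactant end of the path; 0.5 kcal/mol or less counts as about the same.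

For the opening of the ring, the calculation finds a barrier of 23.7 kcal/mol in the gas phase.

With the conductor-like model, acetonitrile raises the barrier by 0.5 kcal/mol; toluene raises it by 0.3 kcal/mol: both count as about the same as in the gas phase.

With SMD, acetonitrile raises the barrier by 0.8 kcal/mol; toluene raises it by 0.7 kcal/mol.

For each solvent the two continuum models, the conductor-like one and SMD, give barriers within 0.5 kcal/mol of each other.

The charges are IAO charges.

The labelled atoms are the four ring carbons C5, C6, C2 and C8 as drawn, and the bonds that change at them are C8-C5, which breaks, C8-C2 and C6-C5, which rise to double bonds, and C2-C6, which drops to a single bond.

At the transition state the labelled atoms bear 0.12 e less charge, signs aside, than at the reactant end of the path.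

Of every 100 steps computed alike whose labelled atoms bear over 0.10 e less charge, signs aside, at the transition state, acetonitrile in the conductor-like model lowers the barrier in 31, leaves it about the same in 36 and raises it in 33: this step is one of the 36 with about the same barrier; in SMD acetonitrile raises this step's barrier.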